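`[n:3]1[c:5]([c:2]2c(c(n(c2[CH3:4])-c2ccc(OCC)cc2)C)c(n1)C)-[c:6]1[cH:1]ccc[c:8]1[O:7]C`

Look at the core first: a five-membered pyrrole ring is fused along one edge to a six-membered pyridazine ring, the two sharing a carbon-carbon bond. The pyrrole nitrogen carries a phenyl ring with an ethoxy group at its para position, and both pyrrole carbons beside that nitrogen carry a methyl group. On the six-membered ring, the carbon beside the second ring nitrogen carries another methyl group, and C5, bonded to N3 and to the fusion carbon C2, carries a phenyl ring with a methoxy group at its ortho position.

`[n:3]1[c:5]([c:2]2c(c(n(c2[CH3:4])-c2ccc(OCC)cc2)C)c(n1)C)-[c:6]1[cH:1]ccc[c:8]1[O:7]C`

The part that moves is the single bond C6-C5, which carries the methoxyphenyl ring round against the fused core. What happens here is a biaryl-type turn through the plane. Of the four atoms beside the axis, C2 belongs to a fused ring, N3 is bare, C8 bears a methoxy group and C1 bears a hydrogen. In the flat form C8 lines up with N3, and C1 with C2. H4 belongs to the methyl group on the pyrrole carbon bonded to C2. The neural network potential OrbMol v2 gave both geometries and energies.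

Working from the drawing, the forecaster began at the flanks of C5, where bare N3 stood opposite C2, whose neighbouring pyrrole carbon sent a methyl group into the bay like a peri substituent. It judged this passage the gentler of the two, with the small H1 pushed toward that methyl and O7 beside N3, whereas the opposite passage jammed methoxy against methyl. Two penalties still added up at planarity: H1 pressed into the methyl, though the five-membered ring splayed the bay open enough to soften the clash, and the facing lone pairs of O7 and N3 repelled each other. It kept the methyl of the methoxy group turned away from the bond and gave conjugation between the rings little credit. In-plane bending at the C6-C5 bond and rotation of the methyl were counted on to relieve part of the cost. The forecaster therefore settled on a moderate barrier. It pictured the minimum as strongly twisted, short of perpendicular, with the bay methyl dominating and weak conjugation pulling the rings slightly back.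

Here is what the calculation found. Gas-phase electronic energy is meant, measured from the starting form. Going from the first minimum to the second, the ring passes over a saddle point 18.3 kcal/mol above the start. The path was followed from a single initial conformer. On the barrier the forecaster offered 9.5 kcal/mol, which is 8.8 kcal/mol too low. The potential imitates ωB97M-V with def2-TZVPD. End minus start is 0.2 kcal/mol, too little to call one the lower. The twist of one ring against the other is about 60° in the first minimum, 14° at the saddle and about 60° in the second minimum. On the twist at the start the forecaster gave 62°, which is about 2° too wide. On the edge where C8 faces N3, the closest contact at the saddle point is O7···N3 at 2.55 Å. Where C1 passes C2, the nearest approach is H1···H4 at 1.92 Å. The torsion C8-C6-C5-C2 is 162° at the saddle. The angle C1-C6-C5 is 120° at all three points. C6-C5 moves from 1.49 Å through 1.50 Å at the saddle point to 1.49 Å. Only this passage was computed, not the one that brings C8 past C2.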